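The forecaster could see two drawn reactants, one drawn product and the list of bonds that change; it could see no geometry and no energy. The reactants are the imino acid `[H]/N=[CH:2]\[C:3](=O)O` and the amino-substituted alkene `C[C:5](N)=[CH2:1]`. The product is `[H]/N=[CH:2]\[C:5](C)(N)[CH2:1][C:3](=O)O`. In the imino acid the imine carbon C2 is bonded to the carboxyl carbon C3. In the alkene, C5 carries the methyl and the amino group and is doubly bonded to the methylene carbon C1. In the product the two alkene carbons stand between C2 and C3: C5-C2 forms, C1-C3 forms, C3-C2 breaks, and C5-C1 drops to a single bond. The four reacting atoms make a ring of four at the transition state.

From these drawings the forecaster reasoned that a four-centre exchange of a sigma bond with a pi bond would have poor orbital overlap. It therefore expected a very high barrier. The forecaster thought the substituents would give some relief. It reasoned that the amino group would make C1 the nucleophilic end of the alkene, and that the carboxyl carbon C3 would be the electrophilic partner. The forecaster pictured C2 leaving C3 with anionic character, and it thought such a carbon would be a poor leaving group. It concluded that the cleavage of C3-C2 would have to be clearly stretched and tightly coupled to the move of C2 toward C5, so the barrier should stay high. For the geometry it expected C1-C3 to be rather short for a forming bond, since it judged this the matched pair of nucleophile and electrophile. The forecaster judged that forming and breaking bonds would each be about half changed. It also judged that the energy release should count for little against the barrier, so it expected a central transition state.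

The saddle point and the energies are the RGD1 data set's: electronic energies at B3LYP-D3/TZVP in the gas phase, each side as the set optimised it, each molecule on its own. The set assigned the saddle point to this reaction with a trained classifier and reports no path followed from it at a DFT level. Bond orders (Wiberg, IAO basis) and IAO charges are ours, at B3LYP-D3(BJ)/def2-SVP on the set's geometries.

Take the geometry of the four-membered ring before the energies. The optimised saddle point has C1-C3 measuring 2.00 Å at the transition state. For this forming bond, the forecast of 1.85 Å for C1-C3 came out 0.15 Å too short, which counts as a hit. The bond between the imine carbon and the carboxyl carbon comes next, and the structure shows C3-C2 measuring 1.78 Å. Here the forecast of 2.00 Å for C3-C2 came out 0.22 Å too long. The other new bond completes the ring, with C5-C2 measuring 1.78 Å and a bond order of 0.61 for C5-C2. Setting the two new bonds side by side, the bond order of C5-C2 at the transition state, 0.61, is larger than that of C1-C3, 0.40. The former double bond of the alkene has a bond order of 1.12 for C5-C1 at the transition state.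

How far has each bond come? By bond order, C5-C2 has made 64% of its change in bond order, and C1-C3 has made 41% of its change in bond order. For the breaking bond, C3-C2 has made 39% of its change in bond order. Over all three, the three forming and breaking bonds have made 48% of their change in bond order on average, and the calculation assigns a synchronicity of 0.83 at the transition state. On the position of the saddle point, the blind forecast that the transition state would be central holds: the saddle point is central.

Now the energies. The balance between the two sides is a -21.1 kcal/mol reaction energy. The way back has a reverse barrier above the product that comes to 93.1 kcal/mol. In the forward direction the data set has a barrier of 72.0 kcal/mol above the separate reactants. The blind forecast of 85.0 kcal/mol for the barrier came out 13.0 kcal/mol too high.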